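`Fc1c(F)c(F)c([N:8]=[N+:9]=[N-:6])c(F)c1F.N#CC[CH:7]=[CH2:4]`

Five atoms make up the ring in which the bonds change: N8, N9 and N6 from one molecule, C7 and C4 from the other. I write the step down as drawn: `Fc1c(F)c(F)c([N:8]=[N+:9]=[N-:6])c(F)c1F.N#CC[CH:7]=[CH2:4]>>N#CC[C@H:7]1[N:8](c2c(F)c(F)c(F)c(F)c2F)[N:9]=[N:6][CH2:4]1`. Two bonds form, N8-C7 and N6-C4. That drawing is the pentafluorophenyl member, with `[N-]=[N+]=Nc1c(F)c(F)c(F)c(F)c1F` as the nitrogen partner. The 4-fluorophenyl member carries `[N-]=[N+]=Nc1ccc(F)cc1` in its place. The partner `C=CCC#N` is common to both.

I fix what differs. It is the group on N8. N8 takes on a new bond in this step. The change sits directly on a reacting atom. N6 is the other nitrogen end of the chain, with N9 between the two.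

I have three questions. What does the swap do to the barrier? What happens at N8-C7, right beside the group? And what happens at N6-C4, at the other end of the ring?

I start with the energies. The level is ωB97M-V/def2-TZVP//B3LYP-D3(BJ)/def2-SVP in the gas phase, the energies are given in electronic energy and a barrier is counted from the separated molecules, unless something else is named. The pentafluorophenyl member has a barrier of 17.0 kcal/mol in electronic energy above the separated molecules at ωB97M-V/def2-TZVP//B3LYP-D3(BJ)/def2-SVP in the gas phase for the pentafluorophenyl member. The 4-fluorophenyl member has a barrier of 18.0 kcal/mol in electronic energy above the separated molecules at ωB97M-V/def2-TZVP//B3LYP-D3(BJ)/def2-SVP in the gas phase for the 4-fluorophenyl member. Side by side, the barrier in electronic energy above the separated molecules at ωB97M-V/def2-TZVP//B3LYP-D3(BJ)/def2-SVP in the gas phase of the pentafluorophenyl member lies 1.1 kcal/mol below that of the 4-fluorophenyl member.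

Now I look at the saddle points. For the terms, by bond order is meant the Wiberg bond order in the IAO basis, by charge the IAO charge, at B3LYP-D3(BJ)/def2-SVP. On the position along the path, the transition state is early in both members.

I take N8-C7 next, then N6-C4, one member at a time. N8-C7 at the transition state of the 4-fluorophenyl member, 2.17 Å, is longer than N6-C4, 2.07 Å. In the other member, N6-C4 at the transition state of the pentafluorophenyl member, 2.07 Å, is shorter than N8-C7, 2.17 Å. I lay the distances and the charges on the four carbon and nitrogen ends beside each other. The two members are about the same in the N8-C7 distance, the N6-C4 distance, the charge on N8, the charge on N6, the charge on C7 and the charge on C4, all at the transition state.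

Where does the step end? Each member closes to a ring of five atoms, `N#CC[C@@H]1CN=NN1c1c(F)c(F)c(F)c(F)c1F` and `N#CC[C@@H]1CN=NN1c1ccc(F)cc1`. I compare the two ends of the path. The reaction energy in electronic energy between the separate, relaxed molecules of the two sides at ωB97M-V/def2-TZVP//B3LYP-D3(BJ)/def2-SVP in the gas phase for the 4-fluorophenyl member, -30.4 kcal/mol, is higher than that for the pentafluorophenyl member, -31.7 kcal/mol.

One pair of barriers remains, from the geometry step. The barrier in electronic energy above the separated molecules at B3LYP-D3(BJ)/def2-SVP in the gas phase for the 4-fluorophenyl member, 11.8 kcal/mol, is higher than that for the pentafluorophenyl member, 10.4 kcal/mol.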